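What does this step do at its reacting atoms, read from the structures as drawn? In `C/[N:5]=[N+:2](\C)[N-:7]C1CCC1` a methyl group sits on N5, a second methyl group sits on the middle nitrogen N2, and a cyclobutyl ring sits on N7; in `Cl[C:9]#[CH:6]` chlorine sits on C9 and hydrogen on C6. The reaction as drawn is `C/[N:5]=[N+:2](\C)[N-:7]C1CCC1.Cl[C:9]#[CH:6]>>C[N:5]1[N:2](C)[N:7](C2CCC2)[C:9](Cl)=[CH:6]1`. As drawn, from left to right, this step is a 1,3-dipolar cycloaddition of an azimine to an alkyne. Along the three nitrogens of the first molecule, N5 is double-bonded to N2, N2 bears the formal positive charge and N7 the formal negative one. In the second molecule, C9 and C6 are joined by a triple bond. The product side holds one molecule, `C[N:5]1[N:2](C)[N:7](C2CCC2)[C:9](Cl)=[CH:6]1`, a five-membered ring of N5, N2, N7, C9 and C6. Two bonds are new: N5-C6 forms between the methyl-bearing end nitrogen and the hydrogen-bearing carbon, and N7-C9 forms between the cyclobutyl-bearing nitrogen and the chlorine-bearing carbon. N5-N2 drops to a single bond, and C6-C9 drops to a double bond. No bond is broken outright as drawn. The formal charges on N2 and N7 are gone in the product, which carries none. Everything here is at B3LYP-D3(BJ)/def2-SVP in the gas phase, the geometries and harmonic frequencies too; for both reaction energies the reactant side's energy is taken off the product side's: a difference between the separate, relaxed molecules of the two sides; throughout this class two molecules become one. For this step the calculation gives a reaction energy of -61.0 kcal/mol in electronic energy and of -57.1 kcal/mol with zero-point energy: its correction is +3.9 kcal/mol. Every vibration keeps some energy even at absolute zero, its zero-point energy; where two molecules join, part of their translation and rotation turns into new vibrations, which add to the product side's zero-point energy. Taking every class together, over 22,029 computed steps in which two molecules become one, none larger than 28 non-hydrogen atoms, the correction has a median of +4.5 kcal/mol, and four in five lie between +3.4 kcal/mol and +5.6 kcal/mol; a step of an unknown class can go by this: add 4.5 kcal/mol to its electronic reaction energy, give or take 1.1 kcal/mol. That count is mostly of cycloadditions, though, and a whole class of any kind can lie outside its margin. The 413 steps counted for this class have their median correction at +4.1 kcal/mol, and four in five of the corrections lie between +3.6 kcal/mol and +4.5 kcal/mol; this step lies inside that range. To estimate the reaction energy with zero-point energy of a further step of this class, add 4.1 kcal/mol to its electronic reaction energy and allow 0.5 kcal/mol, that range's farthest reach from its median; the two margins come from how far the corrections scatter; the error of the level itself is in neither. This step by the coarser rule: -56.5 kcal/mol, against -57.1 kcal/mol from the calculation, a gap of 0.6 kcal/mol, inside that rule's margin of 1.1 kcal/mol. By the class's median, -61.0 kcal/mol plus 4.1 kcal/mol, the estimate for this step is -56.9 kcal/mol: a gap of 0.2 kcal/mol to the computed -57.1 kcal/mol, inside the class's margin of 0.5 kcal/mol; on this step the class's rule is the closer of the two.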